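Two bonds have to be made in `CC[C:9]#[N+:4][CH2-:7].C/[CH:3]=[CH:5]\C(F)(F)F>>CC[C:9]1=[N:4][CH2:7][C@H:3](C)[C@@H:5]1C(F)(F)F`: C9-C5 and C7-C3, and as drawn no bond breaks. As drawn, from left to right, this step is a 1,3-dipolar cycloaddition of a nitrile ylide to an alkene. The drawn product carries a five-membered ring with one nitrogen in it. C5-C3 drops to a single bond, and C9-N4 drops from a triple to a double bond. C3 carries the methyl group and C5 the trifluoromethyl group; in the other molecule, C9 bears the ethyl group and C7 is a methylene end.

The saddle point of this step is one structure, and its barrier can be quoted as several numbers. How high is it in each kind of energy? From which zero is it counted? For what comes next, the level is ωB97M-V/def2-TZVP//B3LYP-D3(BJ)/def2-SVP in the gas phase and the energies are given in electronic energy, unless something else is named; a barrier is counted from the separated molecules. The calculation finds a 2.0 kcal/mol barrier in electronic energy above the separated molecules at ωB97M-V/def2-TZVP//B3LYP-D3(BJ)/def2-SVP in the gas phase.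

Zero-point energy is the vibrational energy that a molecule retains even in its lowest vibrational state. Taking that term in, the saddle point carries a 3.1 kcal/mol barrier in electronic energy with zero-point energy above the separated molecules at ωB97M-V/def2-TZVP//B3LYP-D3(BJ)/def2-SVP in the gas phase. Next comes a 2.7 kcal/mol barrier in enthalpy above the separated molecules at ωB97M-V/def2-TZVP//B3LYP-D3(BJ)/def2-SVP in the gas phase. The following rung of the ladder is a 15.8 kcal/mol barrier in free energy (harmonic, 1 atm) above the separated molecules at ωB97M-V/def2-TZVP//B3LYP-D3(BJ)/def2-SVP in the gas phase. A different treatment of the low modes gives a 16.5 kcal/mol barrier in free energy (low modes after Grimme, 1 atm) above the separated molecules at ωB97M-V/def2-TZVP//B3LYP-D3(BJ)/def2-SVP in the gas phase. A change of standard state gives a 13.9 kcal/mol barrier in free energy (harmonic, 1 M) above the separated molecules at ωB97M-V/def2-TZVP//B3LYP-D3(BJ)/def2-SVP in the gas phase. Both changes at once give a 14.6 kcal/mol barrier in free energy (low modes after Grimme, 1 M) above the separated molecules at ωB97M-V/def2-TZVP//B3LYP-D3(BJ)/def2-SVP in the gas phase.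

Each of these figures shares one starting point. What else can serve as the zero of the count? Two partners offer a second candidate beside the separated molecules: the complex that they form. That complex as zero yields a 6.7 kcal/mol barrier in electronic energy above the complex of the two partners at ωB97M-V/def2-TZVP//B3LYP-D3(BJ)/def2-SVP in the gas phase. Its free-energy counterpart is a 9.4 kcal/mol barrier in free energy (harmonic, 1 atm) above the complex of the two partners at ωB97M-V/def2-TZVP//B3LYP-D3(BJ)/def2-SVP in the gas phase. The low-mode version comes out as an 8.4 kcal/mol barrier in free energy (low modes after Grimme, 1 atm) above the complex of the two partners at ωB97M-V/def2-TZVP//B3LYP-D3(BJ)/def2-SVP in the gas phase. How far apart do the two zeros lie? Counted from the complex of the two partners the barrier in electronic energy at B3LYP-D3(BJ)/def2-SVP in the gas phase is 7.3 kcal/mol higher than counted from the separated molecules. Keep basis-set superposition in mind: with a double-zeta basis, partners that sit close use each other's basis functions, so the complex and the saddle point both come out a few kcal/mol too low relative to the separated molecules.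

Where does the step lead? The path ends with a -66.7 kcal/mol reaction energy in electronic energy between the minima at the two ends of the path at B3LYP-D3(BJ)/def2-SVP in the gas phase. The same path shows a -74.5 kcal/mol reaction energy in electronic energy between the minima at the two ends of the path at ωB97M-V/def2-TZVP//B3LYP-D3(BJ)/def2-SVP in the gas phase.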